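Look at the reactant `[H]/N=[C:1]([CH:4]=C)\[C:3](C)=[C:2](\N)O` and read the groups off one by one. C1 is an imine carbon: it has a double bond to nitrogen, a single bond to the vinyl carbon C4 and a single bond to C3. C3 carries a methyl group and has a double bond to C2. C2 bears an amino group and a hydroxy group. Now the product, `C=[CH:4][C:2](N)(O)[C:3](C)=[C:1]=N`. What has moved? The vinyl group. C1-C4 breaks and C2-C4 forms. C2-C3 drops to a single bond, and C1-C3 rises to a double bond, so C1 ends as the middle atom of a cumulated unit of carbon, carbon and nitrogen. The vinyl carbon travels from one end of a three-carbon chain to the other, and the reacting atoms C1, C3, C2 and C4 form a ring of four atoms at the transition state.

What would you say from the drawing alone? A forecaster who saw only the structures gave it a try. The forecaster reasoned that C4 would have to bridge across C3 in an uncomfortable arrangement. It reasoned that the amino and hydroxy groups should make C2 a poor place to land, and that the cumulated product end should be worse off than the conjugated start. The vinyl group was thought to help the migrating carbon a little. From this the forecaster expected a costly passage and named a value for its barrier. The forecaster argued that C1-C4 should loosen first and that C2-C4 should form only afterwards. It expected the transition state to be central. It also expected a phase of bond breaking and then a distinct collapse onto C2, that is, a path that would run in two stages.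

Now walk the path with me. Two conventions are needed: barriers are counted from the minimum at the reactant end of the path; unless something else is named they are given in electronic energy, in the gas phase, at B3LYP-D3(BJ)/def2-SVP, and bond orders are Wiberg bond orders in the IAO basis. Keep your eye on the two bonds to C4. 25% into the stretch of the path in which the bonds change, the electronic energy at B3LYP-D3(BJ)/def2-SVP in the gas phase stands at 60.3 kcal/mol above the minimum at the reactant end of the path; C2-C4 is 2.21 Å long (bond order 0.12), C1-C4 is 1.63 Å long (0.88). Where is the top? For the summit the calculation finds a barrier of 79.0 kcal/mol in electronic energy above the minimum at the reactant end of the path at B3LYP-D3(BJ)/def2-SVP in the gas phase. A second treatment on the same geometry yields a barrier of 83.0 kcal/mol in electronic energy above the minimum at the reactant end of the path at ωB97M-V/def2-TZVP//B3LYP-D3(BJ)/def2-SVP in the gas phase. On the height, then: the blind forecast of 47.0 kcal/mol for the barrier in electronic energy above the minimum at the reactant end of the path at B3LYP-D3(BJ)/def2-SVP in the gas phase lies 32.0 kcal/mol under the calculated value. As for the location of the saddle point, the blind forecast that the transition state would be central holds: judged by how far the bond changes have come, the transition state is central.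

Go on past the top and look again at the same two bonds to C4. 77% into the stretch of the path in which the bonds change, the electronic energy at B3LYP-D3(BJ)/def2-SVP in the gas phase stands at 60.1 kcal/mol above the minimum at the reactant end of the path; C2-C4 is 1.75 Å long (bond order 0.79), C1-C4 is 2.04 Å long (0.20). Which of the two bonds moves ahead of the other? The blind forecast that C1-C4 would change before C2-C4 along the path stays open: the calculation does not settle it. That leaves the form of the path as a whole, and here the forecast that the path would run in two stages does not hold: the path runs in one stage.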